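Look with me at the groups that sit on and next to the reacting atoms in this drawing: `C[C:7](/[CH:2]=[N:9]/c1ccco1)=[N+:1]=[N-:3]>>C[c:7]1[cH:2][n:9](-c2ccco2)[n:3][n:1]1`. As drawn, from left to right, this step is a ring closure of an alpha-diazoimine to a 1,2,3-triazole. What do you find on the left? C7 carries a methyl group and the diazo group, and its third neighbour is C2. C2 bears one hydrogen and is joined by a double bond to N9, the imine nitrogen. N9 carries the furan ring, a five-membered ring with one oxygen, bound through the ring carbon next to that oxygen. And the diazo group? It runs from C7 through N1, which bears the positive formal charge, out to the terminal N3, which bears the negative one. The two formal charges cancel, and you have a neutral molecule.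

Now trace the chain N3, N1, C7, C2, N9. It has five atoms, and you can see that its two ends are N3 and N9. Which bond has to form? N9-N3 forms, and that joins the two ends, so a ring closes. What happens to the bonds in between? N9-C2 drops to a single bond. C2-C7 rises to a double bond. C7-N1 drops to a single bond. N1 and N3 remain bonded to each other. No atom enters or leaves: left and right hold the same atoms.

What is new on the right? A five-membered ring of C7, C2, N9, N3 and N1, with three nitrogens in a row and no formal charges. N9 now has three neighbours: C2, N3 and the furan carbon. Gas phase, electronic energies, barriers from the minimum at the reactant end of the path; the geometries come from B3LYP-D3(BJ)/def2-SVP. 8.5 kcal/mol at B3LYP-D3(BJ)/def2-SVP, 10.0 kcal/mol at ωB97M-V/def2-TZVP: this step's barrier moves by +1.5 kcal/mol between the two. Of its class 31 steps are computed alike: for them that move has a median of +2.3 kcal/mol, and eight of ten lie between +2.1 kcal/mol and +2.3 kcal/mol: this step lies under the lower end of that span. The barrier at B3LYP-D3(BJ)/def2-SVP with the class's median added came within 0.2 kcal/mol of the barrier at ωB97M-V/def2-TZVP in eight of ten or more of these steps: allow for as much on a next step of the class. On this step itself 8.5 kcal/mol with the median added gives 10.8 kcal/mol, 0.8 kcal/mol from the 10.0 kcal/mol at ωB97M-V/def2-TZVP: outside that allowance; with nothing added the two barriers lie 1.5 kcal/mol apart; this step is itself among the 31 steps counted.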